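A: The forecaster saw the structures, the bonds that change, the level and the medium, and it saw no number from the calculation. The step as drawn is `c1([CH:3]=[O:7])ccc(s1)C#Cc1ccccc1.[C:9]([C@@H]1CCC[N:5]1/[CH:6]=[CH:1]/C)([OH:2])=O>>c1(sc([C@H:3]([OH:7])[C@H:1](/[CH:6]=[N+:5]2/CCC[C@H]2[C:9]([O-:2])=O)C)cc1)C#Cc1ccccc1`

B: What kind of step is that?

A: In kind, the step is an addition of a proline enamine to an aldehyde.

B: Which atoms matter in the drawing?

A: The substrate carries its aldehyde on a thiophene ring, and an alkyne links that ring to a phenyl group. C3 is the aldehyde carbon and O7 the aldehyde oxygen. C1 is the enamine carbon that bears the methyl group, and H2 is the acid proton on O2. In the product C3-C1 and O7-H2 are new bonds and H2-O2 is lost. N5 carries a positive formal charge in the product, and O2 carries a negative one.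

B: How did the forecaster reason about the proton?

A: The forecaster reasoned that separated charges are costly in the gas phase. It expected that the alkoxide developing on O7 could not stand alone. It reasoned that the acid must deliver its proton as C3-C1 forms.

B: And the two lengths it committed to?

A: The forecaster expected clearly partial bonding in C3-C1 in the transition state. It thought that the proton should have moved only partly. It reasoned that H2 should sit slightly nearer O2. The forecaster argued that O7 would grow increasingly basic, and that its contact with H2 should stretch H2-O2 well beyond its normal length.

B: What about the height of the barrier?

A: The forecaster reasoned that the contact between H2 and O7 should offset much of the intrinsic cost in electronic energy. It thought that bringing two molecules together would add a further cost in free energy.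

B: Now the calculation. What stands behind its numbers?

A: Geometries and energies were taken from OrbMol v2 (a neural network potential). The measure is gas-phase free energy (low modes after Grimme, 298 K, 1 atm), from the isolated molecules.

B: How do the two sides compare?

A: This step carries a reaction energy of 12.9 kcal/mol between the separated, relaxed molecules of both sides.

B: And how high is the climb?

A: This step has a barrier that comes to 24.0 kcal/mol. The blind forecast of 18.0 kcal/mol for the barrier proved 6.0 kcal/mol too low. The path was traced from one initial conformer.

B: Show me the new carbon-carbon bond.

A: The product has a C3-C1 distance of 1.56 Å at the path's end, and the saddle point has C3-C1 at 1.89 Å at the saddle point. The forecast of 1.93 Å for C3-C1 was 0.04 Å too long.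

B: How do the neighbouring bonds look in that same picture?

A: GFN2-xTB supplied the Wiberg bond orders. The saddle point shows C3-C1 with a bond order of 0.48 at the transition state, C6-C1 with a bond order of 1.30 and N5-C6 with a bond order of 1.46. At the oxygen atoms the computation yields O7-C3 with a bond order of 1.33 and O2-C9 with a bond order of 1.30. For the proton it has O7-H2 with a bond order of 0.27 and H2-O2 with a bond order of 0.56.

B: And the proton's distances?

A: On the accepting side, the product has O7-H2 of length 0.99 Å at the product end, and the saddle point has O7-H2 measuring 1.33 Å at the saddle point. On the acid side, the reactant has an H2-O2 distance of 0.98 Å in the path's first minimum, and the saddle point has an H2-O2 separation of 1.09 Å at the saddle point. The guess of 1.15 Å for H2-O2 proved 0.06 Å too long. The potential approximates ωB97M-V in def2-TZVPD. A shift fitted to DFT on like steps lowered the energy of the saddle point by three tenths of a kcal/mol.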